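The reactant `C=[C:6]1[CH2:8][O:5][C:1]1=O` is a lactone with a ring of four atoms. C1 is the carbonyl carbon of that ring and carries an oxygen outside it. O5 is the ring oxygen and joins C1 to the methylene carbon C8. C6, the remaining ring atom, sits between C1 and C8 and bears a methylene group outside the ring through a double bond. The products are `C=[C:6]=[CH2:8]` and `O=[C:1]=[O:5]`. To reach them, C1-C6 breaks and C8-O5 breaks. C8-C6 rises to a double bond, and C1-O5 rises to a double bond. The reacting atoms form a ring of four atoms at the transition state.

From the structures alone, the forecaster reasoned that the carbon-oxygen bond would be the easier of the two to cleave unevenly. It reasoned that negative charge could be taken up by C1 and its two oxygens, while the positive charge at C8 could spread through C6 to the outer methylene carbon. The forecaster thought that C1-C6 had no comparable help and would let go only once the carboxylate-like fragment was formed. It therefore expected C8-O5 to change before C1-C6, and it expected no intermediate, so that the whole motion would pass in one stage over one saddle. The forecaster argued that the energy release in the second part of the path should pull the saddle toward the middle. For the height, the forecaster judged that the allyl-like stabilisation should bring the barrier down, but that the reluctance of the carbon-carbon bond should keep it up.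

Two conventions are needed for following the path. For the energies, barriers are counted from the minimum at the reactant end of the path; unless something else is named they are given in electronic energy, in the gas phase, at B3LYP-D3(BJ)/def2-SVP. For the bonds, the bond orders are of Wiberg's kind, in the IAO basis.

The place to look near the reactant end is the pair of ring bonds that must open: 5% into the stretch of the path in which the bonds change, the electronic energy at B3LYP-D3(BJ)/def2-SVP in the gas phase stands at 17.9 kcal/mol above the minimum at the reactant end of the path; C1-C6 is 1.49 Å long (bond order 0.95), C8-O5 is 1.79 Å long (0.81).

Next comes the question of where the top of the path stands and how the two bonds compare there. In the computed path, the transition state lies at 56% of the stretch of the path in which the bonds change. At the summit the calculation yields a barrier in electronic energy above the minimum at the reactant end of the path at B3LYP-D3(BJ)/def2-SVP in the gas phase that comes to 49.1 kcal/mol. A single-point energy on the same geometry gives a barrier in electronic energy above the minimum at the reactant end of the path at ωB97M-V/def2-TZVP//B3LYP-D3(BJ)/def2-SVP in the gas phase that comes to 53.6 kcal/mol. On the height, the blind forecast of 42.0 kcal/mol for the barrier in electronic energy above the minimum at the reactant end of the path at B3LYP-D3(BJ)/def2-SVP in the gas phase came out 7.1 kcal/mol too low. The blind forecast that the transition state would be central does not hold: judged by how far the bond changes have come, the transition state is late.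

Beyond the summit, the same two distances are again what to watch, now on the side of the separating fragments: 76% into the stretch of the path in which the bonds change, the electronic energy at B3LYP-D3(BJ)/def2-SVP in the gas phase stands at 39.9 kcal/mol above the minimum at the reactant end of the path; C1-C6 is 1.98 Å long (bond order 0.23), C8-O5 is 2.27 Å long (0.05).

What remains is the form of the path and the sequence of the two cleavages. As to the form, the blind forecast that the path would run in one stage holds: the path has a single stage. Concerning the sequence, the forecast that C8-O5 would change before C1-C6 along the path has the numbers leaning in its favour: they put C8-O5 ahead, though not by enough on every measure for a firm call.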